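`CC(C)/[CH:5]=[S+:7]/[O-:6].C[C:2](c1ccoc1)=[CH2:1]`

How far is the barrier of this step corrected, and what margin do I keep on a further step of its class?

Let us begin with the ring of five reacting atoms at the saddle point, C5, S7, O6, C2 and C1, which comes from the reaction as drawn: `CC(C)/[CH:5]=[S+:7]/[O-:6].C[C:2](c1ccoc1)=[CH2:1]>>CC(C)[C@@H:5]1[S:7][O:6][C@@:2](C)(c2ccoc2)[CH2:1]1`.

The step drawn here, read from left to right, is a 1,3-dipolar cycloaddition of a sulfine (a thiocarbonyl oxide) to an alkene. This sulfine has two forms, and this step starts from the one with the larger group on carbon across from the oxygen; its barrier and reaction energy count from that form alone.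

The sulfine `CC(C)/[CH:5]=[S+:7]/[O-:6]` has C5 carrying an isopropyl group and one hydrogen. C5 is double-bonded to S7, which bears a formal positive charge, and S7 carries O6, which bears a formal negative charge. The alkene `[CH2:1]=[C:2](C)c1ccoc1` has a methylene end, C1, double-bonded to C2. C2 carries a methyl group and a furan ring, attached through a ring carbon that is not bonded to the ring oxygen.

C5-C1 forms between the sulfine carbon and the methylene end, and O6-C2 forms between the oxygen and the substituted alkene carbon. C1-C2 drops to a single bond, and C5-S7 drops to a single bond. The arrangement at the saddle point is endo, with methyl as the reference group.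

The product has a new five-membered ring of three carbons, one sulfur and one oxygen. S7 is now a neutral sulfur between C5 and O6, C5 and C2 are stereocentres, and C1 is a ring methylene.

The two barriers are taken from the separated molecules; one level serves throughout, B3LYP-D3(BJ)/def2-SVP in the gas phase, for geometries and harmonic frequencies too; in this class two molecules meet at the saddle point. No vibration is ever at rest; what all of them keep at absolute zero is the zero-point energy, and its change enters the barrier. +1.1 kcal/mol: that is the correction of this step, whose barrier is 6.4 kcal/mol in electronic energy and 7.5 kcal/mol with zero-point energy. 491 of this class's steps give a median correction of +1.5 kcal/mol; their middle four fifths span +1.3 kcal/mol to +1.8 kcal/mol; the step told here lies under that range. On a further step of the class add 1.5 kcal/mol to the electronic barrier and keep a margin of 0.3 kcal/mol: that held in at least four of five counted steps. Here: 6.4 kcal/mol plus 1.5 kcal/mol makes 7.9 kcal/mol, against 7.5 kcal/mol computed: 0.4 kcal/mol apart, outside the margin. A basis as small as def2-SVP describes oxidised sulfur poorly. On the same geometries the more reliable ωB97M-V/def2-TZVP gives this step an electronic barrier of 17.4 kcal/mol.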